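Notes to self on one step: `N#C[C:7]#[N+:4][N-:2]c1ccccc1.c1coc([C:1]#[N:3])n1>>N#C[c:7]1[n:4][n:2](-c2ccccc2)[c:1](-c2ncco2)[n:3]1`. Start with what is attached to the reacting atoms. C7 carries a cyano group and is bonded to N4, N4 is bonded to N2, and N2 carries a phenyl group. The formal charges are plus on N4 and minus on N2. On the other molecule, C1 carries an oxazole ring, attached through the ring carbon between oxygen and nitrogen, and N3 is the end of the cyano group, with nothing on it except C1. As drawn, from left to right, this step is a 1,3-dipolar cycloaddition of a nitrile imine to a cyano group. Partner A is `N#C[C:7]#[N+:4][N-:2]c1ccccc1`, which bears N2, N4 and C7, and partner B is `[N:3]#[C:1]c1ncco1`, which bears C1 and N3.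

Now the bonds. Two bonds form, C7-N3 and N2-C1, and these close a ring of C7, N4, N2, C1 and N3. C7-N4 and N3-C1 are drawn as triple bonds on the left and lie inside that ring on the right. Open questions: is there an intermediate between the two ends? Which new bond changes sooner? Where does the saddle point lie between the two ends, and how high is it?

The path runs in one stage. The optimised saddle point, with a single imaginary frequency of 352i cm-1, has lengths of 2.05 Å for C7-N3 and 2.38 Å for N2-C1 at the transition state. For comparison, the finished bonds are C7-N3 at 1.36 Å at the product end of the path and N2-C1 at 1.38 Å.

How far has each bond come? Convention for this part: charges are IAO charges and bond orders are Wiberg bond orders in the IAO basis, at B3LYP-D3(BJ)/def2-SVP. The saddle point has C7-N3 with a bond order of 0.30 at the transition state and N2-C1 with a bond order of 0.16. The two drawn triple bonds appear there as C7-N4 with a bond order of 1.91 and N3-C1 with a bond order of 2.60. As progress, C7-N3 stands at 23% of its change in bond order, and N2-C1 stands at 13% of its change in bond order. The two forming bonds have made 18% of their change in bond order on average. The saddle point is early. Along the path C7-N3 changes before N2-C1, and the two bonds share a synchronicity of 0.72 at the transition state.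

Which partner gives electrons? On the frontier orbitals, the gap from the HOMO of partner B to the LUMO of partner A at B3LYP-D3(BJ)/def2-SVP, 5.2 eV, is larger than the gap from the HOMO of partner A to the LUMO of partner B at B3LYP-D3(BJ)/def2-SVP, 4.2 eV. The saddle point itself carries a net charge of -0.01 e on partner A at the transition state and a net charge of 0.01 e on partner B at the transition state.

Now the energies: unless the sentence names something else, read every energy as electronic energy at PBE0-D3(BJ)/def2-TZVP on geometries from B3LYP-D3(BJ)/def2-SVP in the gas phase and every barrier as measured from the complex of the two partners. How high is the climb? The calculation finds a barrier of 10.9 kcal/mol at PBE0-D3(BJ)/def2-TZVP//B3LYP-D3(BJ)/def2-SVP in the gas phase, in electronic energy, above the complex of the two partners. And where does the step end? The computed path closes with a reaction energy of -78.0 kcal/mol at PBE0-D3(BJ)/def2-TZVP//B3LYP-D3(BJ)/def2-SVP in the gas phase, in electronic energy, between the minima at the two ends of the path.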